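Notes on this step, for my own later use: `O=c1o[cH:7][cH:9][cH:4][cH:2]1.O=C/[CH:6]=[CH:8]/c1ccco1>>O=C[C@H:6]1[C@H:7]2OC(=O)[C@H:2]([CH:4]=[CH:9]2)[C@@H:8]1c1ccco1`.

First thought on seeing the two structures: the forecaster reasoned that the six-membered ring would act as a four-carbon diene through C2, C4, C9 and C7, with the C6-C8 double bond as the two-carbon partner. As drawn, from left to right, this step is a Diels-Alder reaction of a 2-pyrone with an alkene. Partner A is `O=c1[cH:2][cH:4][cH:9][cH:7]o1`, which bears C2, C4, C7 and C9, and partner B is `O=C/[CH:6]=[CH:8]/c1ccco1`, which bears C6 and C8.

Reading the drawing, two bonds form, C2-C8 and C7-C6. C4-C9 rises to a double bond. C2-C4 drops to a single bond, C9-C7 drops to a single bond, and C8-C6 drops to a single bond. C7 is bonded to the ring oxygen and C2 to the ring carbonyl carbon, and those two atoms stay in place as a bridge between C7 and C2 in the product. The aldehyde group stays on C6 and the furan ring stays on C8.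

The forecaster reasoned that partner A would be a modestly reactive diene, since its conjugation with the lactone would have to be surrendered at the transition state. That surrender should show up in the barrier. The forecaster mistook C7 for the more electron-rich end of the diene, which is really C2, and C6 for the more electron-poor carbon of the alkene, which is really C8, so it expected C7-C6 to be the shorter of the two new bonds. C2-C8 should be the longer bond, since it would pair what were, on that mistaken view, two less well matched carbons and bring the furan ring near the lactone. Both distances should fall in the normal range for this kind of bond formation. Overall the geometry should resemble neither end of the path closely, so the forecaster judged that the transition state would be central.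

Now the calculation, starting with the path itself. The path runs in one stage, and the saddle point carries a single imaginary frequency of 519i cm-1. In that mode, C2-C8 makes up 31% of the stretching of the two forming bonds in the imaginary mode, and C7-C6 makes up 69% of the stretching of the two forming bonds in the imaginary mode. The transition state is s-trans: the non-reacting carbonyl group on C6 has its oxygen on the side of its bond to C6 away from the double bond C8-C6.

Start with the new bond at C2. The optimised structure has C2-C8 at 2.28 Å at the transition state, to be set beside C2-C8 at 1.58 Å at the product end of the path. The blind forecast of 2.36 Å for C2-C8 at the transition state came out 0.08 Å too long, which counts as a hit.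

Then the new bond at C7, where the saddle point has C7-C6 at 2.04 Å, to be set beside C7-C6 at 1.54 Å at the product end of the path. The blind forecast of 2.14 Å for C7-C6 at the transition state came out 0.10 Å too long, which counts as a hit.

By bond order is meant the Wiberg bond order in the IAO basis, by charge the IAO charge, at B3LYP-D3(BJ)/def2-SVP. The two forming bonds carry a bond order of 0.34 for C2-C8 at the transition state and a bond order of 0.47 for C7-C6. Inside partner A the ring bonds stand at a bond order of 1.52 for C4-C9, a bond order of 1.34 for C2-C4 and a bond order of 1.28 for C9-C7. The alkene bond of partner B has a bond order of 1.30 for C8-C6. C2-C8 stands at 37% of its change in bond order, and C7-C6 stands at 49% of its change in bond order. On average the two forming bonds stand at 43% of their change in bond order, and the structure has a synchronicity of 0.86 at the transition state. On the look of the saddle point, the blind forecast that the transition state would be central holds: this is a central transition state.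

Frontier orbitals, each partner in turn. Partner A has the HOMO of partner A at -6.7 eV at B3LYP-D3(BJ)/def2-SVP and the LUMO of partner A at -1.9 eV at B3LYP-D3(BJ)/def2-SVP. Partner B has the HOMO of partner B at -6.4 eV at B3LYP-D3(BJ)/def2-SVP and the LUMO of partner B at -2.3 eV at B3LYP-D3(BJ)/def2-SVP. The gap from the HOMO of partner A to the LUMO of partner B at B3LYP-D3(BJ)/def2-SVP, 4.5 eV, and the gap from the HOMO of partner B to the LUMO of partner A at B3LYP-D3(BJ)/def2-SVP, 4.5 eV, are about the same.

Now the energies. Barriers are counted from the complex of the two partners; unless something else is named they are given in electronic energy, in the gas phase, at ωB97X-D/def2-SVP//B3LYP-D3(BJ)/def2-SVP. Between the two ends of the path, next comes a reaction energy in electronic energy between the minima at the two ends of the path at ωB97X-D/def2-SVP//B3LYP-D3(BJ)/def2-SVP in the gas phase that comes to -14.7 kcal/mol.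

Distortion and interaction are counted from the separated molecules: the 25.4 kcal/mol of electronic energy to distort partner A, the 14.5 kcal/mol of electronic energy to distort partner B and the electronic interaction energy of -22.5 kcal/mol between them add up to the barrier of 17.4 kcal/mol in electronic energy above the separated molecules at B3LYP-D3(BJ)/def2-SVP in the gas phase. Comparing the two partners, the electronic distortion energy of partner B at B3LYP-D3(BJ)/def2-SVP in the gas phase, 14.5 kcal/mol, is smaller than that of partner A, 25.4 kcal/mol.

The closing number is the climb itself, which comes out as a barrier of 28.2 kcal/mol in electronic energy above the complex of the two partners at ωB97X-D/def2-SVP//B3LYP-D3(BJ)/def2-SVP in the gas phase. The blind forecast of 23.0 kcal/mol for the barrier in electronic energy above the complex of the two partners at ωB97X-D/def2-SVP//B3LYP-D3(BJ)/def2-SVP in the gas phase came out 5.2 kcal/mol too low.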